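Student: When someone quotes the barrier of this rearrangement, which number do they mean?

Tutor: Start with the drawing, `C/[CH:10]=[CH:6]/[CH2:4][O:1][c:8]1cc[c:7](C)[cH:5][cH:2]1>>C[C@@H:10]([CH:6]=[CH2:4])[C@H:2]1[C:8](=[O:1])C=C[C:7](C)=[CH:5]1`. The ether oxygen O1 sits on ring carbon C8 and carries the methylene C4. C4 is joined to C6, and C6 is doubly bonded to C10, which bears a methyl group. C2 is the ring carbon next to C8, and C7, across the ring from C8, bears the other methyl group. In this step C2-C10 forms and O1-C4 breaks. C8-O1 rises to a double bond and C4-C6 rises to a double bond, while C6-C10 drops to a single bond. The atoms O1, C4, C6, C10, C2 and C8 make up a ring of six at the transition state, and its shape is a boat.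

The forecaster reasoned that the barrier should be raised by the partial sacrifice of the arene's cyclic conjugation. It reasoned that a boat would cost something beyond a chair through eclipsing along the forming and breaking bonds. The methyl group on C10 was expected to add a further penalty. For the reaction energy, the forecaster argued that a new carbon-carbon bond and a carbonyl group would pay for the lost carbon-oxygen bond. It thought that the dearomatised ring would nearly cancel that gain, and that trading the internal alkene for a terminal one would cost something too. The forecaster concluded that the dienone should lie slightly below the ether.

Now a convention is needed: energies are given in electronic energy at ωB97M-V/def2-TZVP//B3LYP-D3(BJ)/def2-SVP in the gas phase, unless something else is named, and a barrier is counted from the reactant at its lowest located minimum. For the saddle point the calculation finds a barrier in electronic energy above the reactant at its lowest located minimum at ωB97M-V/def2-TZVP//B3LYP-D3(BJ)/def2-SVP in the gas phase that comes to 43.1 kcal/mol. On that height, the blind forecast of 36.0 kcal/mol for the barrier in electronic energy above the reactant at its lowest located minimum at ωB97M-V/def2-TZVP//B3LYP-D3(BJ)/def2-SVP in the gas phase was 7.1 kcal/mol too low. The blind forecast of -4.0 kcal/mol for the reaction energy in electronic energy between the separate, relaxed molecules of the two sides at ωB97M-V/def2-TZVP//B3LYP-D3(BJ)/def2-SVP in the gas phase was 14.1 kcal/mol too low.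

From here only the kind of energy changes. As for the zero-point correction, going from electronic energy to electronic energy with zero-point energy at B3LYP-D3(BJ)/def2-SVP in the gas phase lowers the barrier, counted from the reactant at its lowest located minimum, by 1.9 kcal/mol. Then comes the enthalpy: going from electronic energy to enthalpy at B3LYP-D3(BJ)/def2-SVP in the gas phase lowers the barrier, counted from the reactant at its lowest located minimum, by 2.2 kcal/mol. With the entropy term included, going from electronic energy to free energy (harmonic, 1 atm) at B3LYP-D3(BJ)/def2-SVP in the gas phase moves the barrier, counted from the reactant at its lowest located minimum, by 0.4 kcal/mol, which counts as about the same.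

The treatment of low modes after Grimme lets each vibration's entropy lie between that of a harmonic oscillator and that of a free rotor, closer to the rotor the softer the vibration, while zero-point energy and enthalpy stay harmonic. Treated that way, the step has a barrier in free energy (low modes after Grimme, 1 atm) above the reactant at its lowest located minimum at ωB97M-V/def2-TZVP//B3LYP-D3(BJ)/def2-SVP in the gas phase that comes to 41.9 kcal/mol. Changing the standard state leaves a barrier in free energy (low modes after Grimme, 1 M) above the reactant at its lowest located minimum at ωB97M-V/def2-TZVP//B3LYP-D3(BJ)/def2-SVP in the gas phase that comes to 41.9 kcal/mol.

The starting point of the count is the remaining choice, and following the path back from the saddle point yields a barrier in electronic energy above the minimum at the reactant end of the path at ωB97M-V/def2-TZVP//B3LYP-D3(BJ)/def2-SVP in the gas phase that comes to 42.7 kcal/mol.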